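Which bonds have to be made and which have to change in `Brc1ccc([C:9]([CH:10]=[C:7]=[O:6])=[O:3])cc1.C[C:5]#[CH:4]>>C[c:5]1[c:7](=[O:6])[cH:10][c:9](-c2ccc(Br)cc2)[o:3][cH:4]1`, and how far can I lean on a computed barrier for it?

As drawn, from left to right, this step is a [4+2] cycloaddition of an alpha-oxoketene with an alkyne to a 4H-pyran-4-one.

Let us take it slowly and begin with the bonds. Two bonds have to be made, O3-C4 and C7-C5, and each joins an atom of the oxoketene to an atom of propyne. O3 is the oxygen of the ketone group, double-bonded to C9. C4 is the terminal alkyne carbon, the one that carries a hydrogen. C7 is the ketene carbon that bears O6, and C5 is the internal alkyne carbon, the one that carries the methyl group.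

Now read along the chain of the oxoketene. C9 is singly bonded to C10, and C10 is double-bonded to C7. C9 also carries a phenyl ring with a bromine para to it, and C10 carries one hydrogen.

The bonds already present change as well, though none of them breaks outright. O3-C9 drops to a single bond. C9-C10 rises to a double bond. C10-C7 drops to a single bond. C4-C5 drops from a triple to a double bond. O6-C7 is drawn as a double bond on both sides of the arrow.

What is new in the product is a six-membered ring of O3, C4, C5, C7, C10 and C9. O3 is now the ring oxygen between C4 and C9, C5 bears the methyl group next to the ring carbonyl at C7, and C9 bears the bromophenyl ring.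

Both barriers are electronic energies in the gas phase, counted from the separated molecules, on geometries from B3LYP-D3(BJ)/def2-SVP.

From M06-2X/def2-TZVP to ωB97M-V/def2-TZVP this step's barrier goes from 25.4 kcal/mol to 24.5 kcal/mol: by -0.9 kcal/mol.

Eight of ten of the 127 steps of its class computed alike show a move between -1.6 kcal/mol and -0.3 kcal/mol, with a median of -1.0 kcal/mol: this step lies inside that span.

In eight of ten or more of these steps the class's median, added to the barrier at M06-2X/def2-TZVP, gave the barrier at ωB97M-V/def2-TZVP to within 0.7 kcal/mol: on a next step of the class computed alike allow for that much.

For this step too the sum came within the allowance: 24.4 kcal/mol, 0.1 kcal/mol from its barrier at ωB97M-V/def2-TZVP; with nothing added the two barriers lie 0.9 kcal/mol apart; this step is itself among the 127 steps counted.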